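The bonds to be made and broken are read from the drawn reaction: `COC(=O)[C:8]([C:2](C(C)(C)C)=[CH2:9])=[N+:5]=[N-:7]>>COC(=O)[C:8]1=[C:2](C(C)(C)C)[CH2:9][N:7]=[N:5]1`. As drawn, from left to right, this step is a 1,5-electrocyclisation of a vinyldiazo compound to a 3H-pyrazole. The one bond that has to be made is C9-N7, and no bond has to be broken. In the reactant, the diazo carbon C8 bears the ester group and is joined to C2, and its nitrogen chain runs from N5, with a formal positive charge, to the terminal N7, with a formal negative charge. C2 carries a tert-butyl group and is double-bonded to C9, a methylene end. The new bond joins C9 and N7, the two ends of this open chain. C9-C2 drops to a single bond and C2-C8 rises to a double bond, while the link between C8 and N5 is drawn double in the reactant and single in the product. What is new in the product, `COC(=O)[C:8]1=[C:2](C(C)(C)C)[CH2:9][N:7]=[N:5]1`, is a five-membered ring of C8, C2, C9, N7 and N5 that bears no formal charges. Barriers from the reactant at its lowest located minimum, in electronic energy, in the gas phase, on geometries optimised at B3LYP-D3(BJ)/def2-SVP. This step's barrier reads 26.1 kcal/mol at B3LYP/def2-SVP and 25.8 kcal/mol at B3LYP-D3(BJ)/def2-SVP, a move by -0.3 kcal/mol. Its class, 65 steps computed alike, has a median of -0.3 kcal/mol for that change, with eight of ten from -0.7 kcal/mol to -0.1 kcal/mol: this step lies inside that span. A small median move, -0.3 kcal/mol: the allowance is what to mind; the barrier at B3LYP-D3(BJ)/def2-SVP of a next step computed alike is estimated by its barrier at B3LYP/def2-SVP with the class's median added, give or take 0.4 kcal/mol: the sum lay that near in eight of ten or more of the steps counted. Taken as it is, this step's barrier at B3LYP/def2-SVP misses the one at B3LYP-D3(BJ)/def2-SVP by 0.3 kcal/mol; adding the median gives 25.8 kcal/mol and leaves 0.0 kcal/mol: within the allowance. This step is one of the 65 steps counted.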